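Read from the drawing, the reaction `C[Si](C)(C)C[C:9]([N-:7][N+:6]#[C:5]C)=[O:2]>>C[Si](C)(C)C[c:9]1[n:7][n:6][c:5](C)[o:2]1` places a methyl group on C5 and a trimethylsilylmethyl group on C9, with the silicon atom one methylene carbon away from C9. The step drawn here, read from left to right, is a ring closure of an N-acyl nitrile imine to a 1,3,4-oxadiazole. In the reactant `C[C:5]#[N+:6][N-:7][C:9](=[O:2])C[Si](C)(C)C`, C5 is triply bonded to N6, which bears the formal positive charge. N7 bears the formal negative charge and is bonded to N6 on one side and to the acyl carbon C9 on the other. C9 is doubly bonded to the oxygen O2, which has no other neighbour. The new bond C5-O2 forms between that oxygen and the methyl-bearing carbon, and it closes the ring. The carbon-oxygen bond C9-O2 drops to a single bond. N7-C9 rises to a double bond, and the triple bond C5-N6 drops to a double bond. The product `C[c:5]1[n:6][n:7][c:9](C[Si](C)(C)C)[o:2]1` is an uncharged five-membered ring in which O2 stands between C5 and C9, and the two nitrogen atoms occupy the opposite side.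

Every barrier is taken from the reactant at its lowest located minimum; all barriers rest on electronic energies from B3LYP-D3(BJ)/def2-SVP; nothing was optimised in a solvent model: the gas-phase geometries are kept, and the energy in such a model is computed on them as they are. This step's barrier is 6.5 kcal/mol in the gas phase and 7.8 kcal/mol in a conductor-like polarizable continuum model of acetonitrile; the shift with the change of medium is +1.3 kcal/mol. In the class as counted, 134 steps, the median of the shifts is +1.5 kcal/mol, and +0.6 kcal/mol to +1.9 kcal/mol is the span of eight in ten; this step is one of the counted; it lies within that span. Turning to a further step of this class, the estimate of the barrier in the conductor-like model of acetonitrile is the value in the gas phase plus 1.5 kcal/mol; the margin on that is 0.9 kcal/mol, the farthest that the span runs from its median; that margin is on the change of medium alone; more than half of the median shift is margin here (0.9 kcal/mol of 1.5 kcal/mol): the direction carries to a further step, the size much less so. Carried out on this step, the rule gives 6.5 kcal/mol plus 1.5 kcal/mol, that is 8.0 kcal/mol; the calculation in the conductor-like model of acetonitrile gives 7.8 kcal/mol, and that leaves 0.2 kcal/mol, inside the margin; with nothing added the gap would be 1.3 kcal/mol.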